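`O=C1CC[N+:4](=[CH2:6])[N-:9]1.CC(C)OC[C:5]#[CH:7]`

We need C6-C7 and N9-C5, the two bonds that have to be made, so take the reaction as drawn, labels and all: `O=C1CC[N+:4](=[CH2:6])[N-:9]1.CC(C)OC[C:5]#[CH:7]>>CC(C)OC[C:5]1=[CH:7][CH2:6][N:4]2CCC(=O)[N:9]21`. What do you see on the left? You see a five-membered ring that holds N4 and N9 side by side, with a carbonyl group next to N9, a positive charge on N4 and a negative charge on N9. N4 carries a methylene end, C6, by a double bond. Beside that molecule stands the alkyne, with C7 at its terminal end and C5 bearing the isopropoxymethyl group.

What has to be broken? As drawn, no bond is lost outright. C6-C7 forms and N9-C5 forms. Then C6-N4 drops to a single bond, and C7-C5 drops to a double bond. Count around the product and you find a new five-membered ring made of C5, C7, C6, N4 and N9.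

As drawn, from left to right, this step is a 1,3-dipolar cycloaddition of an azomethine imine to an alkyne.

Where does the energy come from? The saddle point and the minima on both sides were optimised at B3LYP-D3(BJ)/def2-SVP, and every other level here is a single point on those geometries. That leaves two open questions. How high is the barrier at each level? And how far does each level stand from the geometry's own?

One convention comes in now: unless something else is named, an energy here is an electronic energy at B3LYP-D3(BJ)/def2-SVP in the gas phase and a barrier is counted from the separated molecules. For this step, the calculation finds a barrier that comes to 2.5 kcal/mol above the separated molecules, in electronic energy at B3LYP-D3(BJ)/def2-SVP in the gas phase.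

Now the single points, one functional after another. The next one brings a barrier that comes to 6.7 kcal/mol above the separated molecules, in electronic energy at PBE0-D3(BJ)/def2-TZVP//B3LYP-D3(BJ)/def2-SVP in the gas phase. Then you have a barrier that comes to 9.2 kcal/mol above the separated molecules, in electronic energy at ωB97M-V/def2-TZVP//B3LYP-D3(BJ)/def2-SVP in the gas phase. Two single points remain, with one functional and two basis sets. The first of them gives a barrier that comes to 5.0 kcal/mol above the separated molecules, in electronic energy at ωB97X-D/def2-SVP//B3LYP-D3(BJ)/def2-SVP in the gas phase. The second gives a barrier that comes to 10.5 kcal/mol above the separated molecules, in electronic energy at ωB97X-D/def2-TZVP//B3LYP-D3(BJ)/def2-SVP in the gas phase.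

What about the far end of the path, the product? Take the levels in the same order. You start from a reaction energy that comes to -64.0 kcal/mol between the separate, relaxed molecules of the two sides, in electronic energy at B3LYP-D3(BJ)/def2-SVP in the gas phase. Next comes a reaction energy that comes to -64.3 kcal/mol between the separate, relaxed molecules of the two sides, in electronic energy at PBE0-D3(BJ)/def2-TZVP//B3LYP-D3(BJ)/def2-SVP in the gas phase. Then there is a reaction energy that comes to -61.2 kcal/mol between the separate, relaxed molecules of the two sides, in electronic energy at ωB97M-V/def2-TZVP//B3LYP-D3(BJ)/def2-SVP in the gas phase. The last two are a reaction energy that comes to -70.9 kcal/mol between the separate, relaxed molecules of the two sides, in electronic energy at ωB97X-D/def2-SVP//B3LYP-D3(BJ)/def2-SVP in the gas phase and a reaction energy that comes to -60.9 kcal/mol between the separate, relaxed molecules of the two sides, in electronic energy at ωB97X-D/def2-TZVP//B3LYP-D3(BJ)/def2-SVP in the gas phase.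

Now set each barrier against the geometry's own level. How far apart are they? Begin with the single point you met first: going from B3LYP-D3(BJ)/def2-SVP to PBE0-D3(BJ)/def2-TZVP//B3LYP-D3(BJ)/def2-SVP, in electronic energy in the gas phase, raises the barrier, counted from the separated molecules, by 4.2 kcal/mol. Next in line, going from B3LYP-D3(BJ)/def2-SVP to ωB97M-V/def2-TZVP//B3LYP-D3(BJ)/def2-SVP, in electronic energy in the gas phase, raises the barrier, counted from the separated molecules, by 6.7 kcal/mol. For the first of the last pair, going from B3LYP-D3(BJ)/def2-SVP to ωB97X-D/def2-SVP//B3LYP-D3(BJ)/def2-SVP, in electronic energy in the gas phase, raises the barrier, counted from the separated molecules, by 2.5 kcal/mol. And for its partner, going from B3LYP-D3(BJ)/def2-SVP to ωB97X-D/def2-TZVP//B3LYP-D3(BJ)/def2-SVP, in electronic energy in the gas phase, raises the barrier, counted from the separated molecules, by 8.0 kcal/mol.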